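The cyclobutyl member: `O=[C:2]1[CH2:3][C@@:4](C2CCC2)(C(F)(F)F)[O:1]1>>O=[C:2]=[CH2:3].FC(F)(F)[C:4](C1CCC1)=[O:1]`. The acetoxymethyl member: `CC(=O)OC[C@:4]1(C(F)(F)F)[CH2:3][C:2](=O)[O:1]1>>CC(=O)OC[C:4](C(F)(F)F)=[O:1].O=[C:2]=[CH2:3]`. The pair shown is made of two reactions of a single class: each time, from left to right as drawn, a [2+2] cycloreversion of a beta-lactone to a ketene and a carbonyl compound.

In both reactions the left-hand side is one molecule, built on a four-membered ring of O1, C2, C3 and C4, with a carbonyl oxygen on C2, a methylene at C3 and a trifluoromethyl group on C4. The right-hand side of each reaction is two molecules: ketene, made up of C2, C3 and the carbonyl oxygen, and a trifluoromethyl ketone built on C4 and O1. Two ring bonds are gone on the right: C3-C4 and O1-C2. Of the two ring bonds that remain, C3-C2 rises to a double bond and C4-O1 rises to a double bond.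

The one group that is changed stands on C4. The cyclobutyl member has a cyclobutyl ring there, joined through one of its ring carbons. The acetoxymethyl member has an acetoxymethyl group, joined through its methylene carbon, with its ester oxygen two bonds from C4. On the left-hand side this group sits directly on ring atom C4, an atom whose bonds change. On the right-hand side it sits directly on C4 as the ketone's carbonyl carbon, and the ketene carries no part of it.

The four reaction energies are computed at B3LYP-D3(BJ)/def2-SVP for the gas phase; two reaction energies within 1.0 kcal/mol of each other are too close to call; otherwise the more negative one is named as the lower; structures are not part of the comparison: reactants and products are those of B3LYP-D3(BJ)/def2-SVP, and so are the harmonic frequencies; both reaction energies are defined alike: the difference between the separate, relaxed molecules of the two sides, with the left-hand side subtracted; each free energy is that of ideal gases at 1 atm and 298.15 K; one molecule ends as two in both reactions: translation and rotation are gained at the cost of vibration, a gain of entropy that the free energy counts and the electronic energy does not. For the reaction energy in electronic energy the calculation returns 34.6 kcal/mol for the cyclobutyl member and 36.4 kcal/mol for the acetoxymethyl member: a difference of 1.8 kcal/mol, and the cyclobutyl member lies lower. In free energy, 16.3 kcal/mol is computed as the reaction energy of the cyclobutyl member, 18.5 kcal/mol as that of the acetoxymethyl member; the cyclobutyl member's reaction energy is the lower of the two, by 2.2 kcal/mol. The difference, the acetoxymethyl member's reaction energy less the cyclobutyl member's, is itself a reaction energy: that of a formal exchange, the acetoxymethyl member's reaction run forwards and the cyclobutyl member's run backwards. Between electronic energy and free energy the shifts in reaction energy are -18.3 kcal/mol for the cyclobutyl member, -17.9 kcal/mol for the acetoxymethyl member; the difference was +1.8 kcal/mol and becomes +2.2 kcal/mol: a change of 0.4 kcal/mol. In this class, where 170 pairs of 138 reactions are counted, the median sizes are 17.6 kcal/mol for the shift of a reaction energy and 0.6 kcal/mol for the change of a difference; in eight pairs out of ten the change stays at 1.1 kcal/mol or less; for the 136 pairs that can be ranked in electronic energy, the ranking in free energy is the same in 124, reversed in none and too close to call in 12; this pair is one of the pairs counted for the class. If a pair is a new one of this class, no correction is applied: the difference in electronic energy is taken over in free energy, and eight times out of ten that misses by 1.1 kcal/mol or less; of the 136 ranked pairs the ranking survives in 124; for a single reaction energy the median shift is 17.6 kcal/mol: at least twice a difference's 0.6 kcal/mol; whether the harmonic treatment is right in itself, these counts do not say. Held against that rule, this pair's difference changes by 0.4 kcal/mol, within the rule's 1.1 kcal/mol; the cyclobutyl member stays the lower member, in electronic energy and in free energy.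

How often such an estimate holds was counted on some computed cases of the class; for further cases it may hold less often.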